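The bonds to be made in `Clc1ccc([N:1]=[N+:2]=[N-:6])cc1.CCS(=O)(=O)[C:8]#[N:4]>>CCS(=O)(=O)[c:8]1[n:1](-c2ccc(Cl)cc2)[n:2][n:6][n:4]1` are N1-C8 and N6-N4. No bond is drawn as breaking outright. N1 is the azide nitrogen that carries the chlorophenyl ring in `[N-:6]=[N+:2]=[N:1]c1ccc(Cl)cc1`, N2 stands at the centre of the azide chain and N6 at its end. C8 and N4 are the two atoms of the cyano group in `CCS(=O)(=O)[C:8]#[N:4]`, with C8 attached to the sulfur of the ethylsulfonyl group. Joining the two ends of the azide chain to the two ends of the cyano group closes a ring. The product `CCS(=O)(=O)[c:8]1[n:4][n:6][n:2][n:1]1-c1ccc(Cl)cc1` has a five-membered ring of one carbon and four nitrogens. The chlorophenyl ring stands on N1 and the ethylsulfonyl group on C8, while C8-N4 and N2-N6 remain as bonds of the new ring. The step drawn here, read from left to right, is a 1,3-dipolar cycloaddition of an organic azide to a cyano group.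

The calculation locates the saddle point of this step, and the minima on both sides, at B3LYP-D3(BJ)/def2-SVP; every other level here is a single point on those structures. How high is the barrier at the level of the geometry? How far does the number differ when the same structures are evaluated at other levels? And what reaction energy goes with each of them? Energies are given in electronic energy at B3LYP-D3(BJ)/def2-SVP in the gas phase and a barrier is counted from the separated molecules, unless something else is named.

The shifts come first. One change of level swaps the basis set alone, and in electronic energy in the gas phase, the change from B3LYP-D3(BJ)/def2-SVP to B3LYP-D3(BJ)/6-31G(d)//B3LYP-D3(BJ)/def2-SVP moves the barrier, counted from the separated molecules, by 0.5 kcal/mol: the two values count as about the same. A different functional on that second basis set comes next: in electronic energy in the gas phase, the change from B3LYP-D3(BJ)/def2-SVP to M06-2X/6-31G(d)//B3LYP-D3(BJ)/def2-SVP raises the barrier, counted from the separated molecules, by 5.6 kcal/mol. A third functional on the original basis set closes the series, and in electronic energy in the gas phase, the change from B3LYP-D3(BJ)/def2-SVP to PBE0-D3(BJ)/def2-SVP//B3LYP-D3(BJ)/def2-SVP moves the barrier, counted from the separated molecules, by 0.1 kcal/mol: the two values count as about the same. The barriers themselves stand in the same order of levels. Level after level on the same structures (the saddle point and the minima on both sides, from B3LYP-D3(BJ)/def2-SVP), the barrier in electronic energy above the separated molecules in the gas phase reads 9.2 kcal/mol at B3LYP-D3(BJ)/def2-SVP, 9.7 kcal/mol at B3LYP-D3(BJ)/6-31G(d), 14.8 kcal/mol at M06-2X/6-31G(d) and 9.1 kcal/mol at PBE0-D3(BJ)/def2-SVP.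

Now the reaction energies, for the separate azide and cyano compound against the ring product, in that order of levels again. The geometry's own level gives a -38.7 kcal/mol reaction energy at B3LYP-D3(BJ)/def2-SVP in the gas phase, in electronic energy, between the separate, relaxed molecules of the two sides. The change of basis set alone gives a -38.9 kcal/mol reaction energy at B3LYP-D3(BJ)/6-31G(d)//B3LYP-D3(BJ)/def2-SVP in the gas phase, in electronic energy, between the separate, relaxed molecules of the two sides. The different functional on that basis set gives a -42.0 kcal/mol reaction energy at M06-2X/6-31G(d)//B3LYP-D3(BJ)/def2-SVP in the gas phase, in electronic energy, between the separate, relaxed molecules of the two sides. The third functional on the original basis set gives a -47.1 kcal/mol reaction energy at PBE0-D3(BJ)/def2-SVP//B3LYP-D3(BJ)/def2-SVP in the gas phase, in electronic energy, between the separate, relaxed molecules of the two sides. Outside that comparison, ωB97M-V/def2-TZVP, which benchmarks usually find more accurate, gives this step a barrier of 17.4 kcal/mol and a reaction energy of -37.3 kcal/mol on the same geometries.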